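In `C[CH-:4]/[NH+:8]=[CH:6]\[C@H:2](C)[NH:5]N`, C4 carries a methyl group and the formal negative charge. Its neighbour N8 carries the formal positive charge and a double bond to C6. C6 is bonded to C2, which carries a second methyl group and N5, and N5 in turn carries an amino group.

What must happen to these atoms? The step as drawn is `C[CH-:4]/[NH+:8]=[CH:6]\[C@H:2](C)[NH:5]N>>C[CH:4]([NH:5]N)[NH:8]/[CH:6]=[CH:2]/C`. N5 moves from C2 to C4, and it takes its amino group along. C4-N5 forms, N5-C2 breaks, N8-C6 drops to a single bond, and C6-C2 rises to a double bond. N8 stays bonded to both C4 and C6 on the two sides of the arrow. The formal charges are gone in the product, and C4 now holds two nitrogens, N5 and N8. The stereocentre drawn at C2 is gone as well, and C2 keeps its methyl group as one end of the new carbon-carbon double bond.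

On which structures do the energies rest? The saddle point and the minima on both sides were optimised at B3LYP-D3(BJ)/def2-SVP in the gas phase. The other three levels are single points on those geometries.

What does a move to each of those levels do to the barrier of this one step? As a convention for all that comes, barriers are counted from the minimum at the reactant end of the path; unless something else is named they are given in electronic energy, in the gas phase, at B3LYP-D3(BJ)/def2-SVP. The first level to visit keeps the basis set of the optimisation: going from B3LYP-D3(BJ)/def2-SVP to B3LYP/def2-SVP//B3LYP-D3(BJ)/def2-SVP, in electronic energy in the gas phase, raises the barrier, counted from the minimum at the reactant end of the path, by 2.2 kcal/mol. The next level has another functional and another basis set: going from B3LYP-D3(BJ)/def2-SVP to M06-2X/def2-TZVP//B3LYP-D3(BJ)/def2-SVP, in electronic energy in the gas phase, lowers the barrier, counted from the minimum at the reactant end of the path, by 2.4 kcal/mol. The last level shares that basis set and has a functional of its own: going from B3LYP-D3(BJ)/def2-SVP to ωB97M-V/def2-TZVP//B3LYP-D3(BJ)/def2-SVP, in electronic energy in the gas phase, lowers the barrier, counted from the minimum at the reactant end of the path, by 4.7 kcal/mol.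

How high is the barrier itself at each level? The optimisation's own level has a barrier in electronic energy above the minimum at the reactant end of the path at B3LYP-D3(BJ)/def2-SVP in the gas phase that comes to 39.3 kcal/mol. In the order already taken, the next entry is a barrier in electronic energy above the minimum at the reactant end of the path at B3LYP/def2-SVP//B3LYP-D3(BJ)/def2-SVP in the gas phase that comes to 41.5 kcal/mol. Then comes a barrier in electronic energy above the minimum at the reactant end of the path at M06-2X/def2-TZVP//B3LYP-D3(BJ)/def2-SVP in the gas phase that comes to 36.9 kcal/mol. The series closes with a barrier in electronic energy above the minimum at the reactant end of the path at ωB97M-V/def2-TZVP//B3LYP-D3(BJ)/def2-SVP in the gas phase that comes to 34.6 kcal/mol.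

What separates the two ends of the path, the charged starting structure and the neutral product? For the optimisation's own level, the calculation has a reaction energy of -28.7 kcal/mol in electronic energy between the minima at the two ends of the path at B3LYP-D3(BJ)/def2-SVP in the gas phase. The next entry in the order is a reaction energy of -28.8 kcal/mol in electronic energy between the minima at the two ends of the path at B3LYP/def2-SVP//B3LYP-D3(BJ)/def2-SVP in the gas phase. After it stands a reaction energy of -33.0 kcal/mol in electronic energy between the minima at the two ends of the path at M06-2X/def2-TZVP//B3LYP-D3(BJ)/def2-SVP in the gas phase. The series ends with a reaction energy of -34.2 kcal/mol in electronic energy between the minima at the two ends of the path at ωB97M-V/def2-TZVP//B3LYP-D3(BJ)/def2-SVP in the gas phase.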